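`Fc1ccccc1[C:8]#[N+:1][S-:9].c1coc([C:6]#[CH:2])c1`

Look at the two partners and start with what hangs on each reacting atom. C8 carries a phenyl ring with a fluorine on the ring carbon next to the point of attachment; C8 is triply bonded to N1, N1 bears the formal plus charge, and S9, bonded to N1, bears the formal minus charge. So one partner is a nitrile sulfide, a chain of three atoms with the aryl ring at its carbon end. The other partner is a terminal alkyne: C2 carries a hydrogen, and C6 carries a furan ring, attached through the ring carbon next to the oxygen. Here is the reaction as drawn: `Fc1ccccc1[C:8]#[N+:1][S-:9].c1coc([C:6]#[CH:2])c1>>Fc1ccccc1-[c:8]1[n:1][s:9][c:6](-c2ccco2)[cH:2]1`.

What can you read off the two sides? Each end of the three-atom chain gains a bond to the alkyne: C8-C2 forms at the carbon end, and S9-C6 forms at the sulfur end. Which alkyne carbon goes to which end? The product tells you: the hydrogen-bearing C2 is bonded to C8, next to the fluorinated aryl ring, and the furan-bearing C6 is bonded to S9. Count round the new ring and you pass C8, N1, S9, C6 and C2: five atoms, an isothiazole, with nitrogen and sulfur side by side. Does anything leave? Nothing does: every atom of the two partners is found in the product, and no bond breaks. The formal charges on N1 and S9 are gone from the drawing of the product. C8-N1 and C2-C6, each triple as drawn in the reactants, stand as ring bonds in the product. The fluorine, the furan ring and the hydrogen on C2 stay on the carbons that carry them. The step runs from a complex of the two partners over a saddle point to the ring. How high is that saddle point?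

No structure was relaxed in a solvent: each number there rests on single points at the gas-phase geometries and is set against the gas phase; energies are electronic, at B3LYP-D3(BJ)/def2-SVP, the barrier counted from the complex of the two partners; 0.5 kcal/mol or less counts as about the same. For this step the calculation arrives at a barrier of 15.6 kcal/mol in the gas phase. For acetonitrile, the conductor-like model raises the barrier by 0.7 kcal/mol; SMD raises it by 0.9 kcal/mol. For toluene, the conductor-like model raises the barrier by 0.4 kcal/mol; SMD raises it by 0.6 kcal/mol: the first counts as about the same as in the gas phase. In the conductor-like model the barrier comes out about the same in acetonitrile and in toluene: 0.3 kcal/mol apart. By charge is meant the IAO charge. The labelled atoms are C8, N1 and S9 of the nitrile sulfide and C2 and C6 of the alkyne; C8-C2 and S9-C6 form at them, and C8-N1 and C2-C6 go from triple bonds as drawn to ring bonds. Signs aside, the labelled atoms bear about as much charge at the transition state as at the reactant end of the path. Take 100 steps computed alike whose labelled atoms bear about as much charge, signs aside, at the transition state: acetonitrile in the conductor-like model lowers the barrier in 46 of them, leaves it about the same in 36 and raises it in 18; this step is among the 18 with the higher barrier; in SMD acetonitrile raises this step's barrier.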